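Notes to self on what "the barrier" means for one furan cycloaddition. Start with the drawn structures. The diene `Cl[c:7]1o[cH:2][cH:5][cH:4]1` is a five-membered ring with one oxygen; C7 carries the chlorine and C2 carries a hydrogen, and both are bonded to the ring oxygen. The partner `O=C[C:3](F)=[CH2:9]` has C3 bearing the fluorine and the aldehyde group, while C9 is a plain methylene end. C7-C9 forms and C2-C3 forms. C4-C5 rises to a double bond, and C9-C3 drops to a single bond. The product `O=C[C@@:3]1(F)[C@H:2]2O[C@:7](Cl)([CH:4]=[CH:5]2)[CH2:9]1` is a bicycle with an oxygen bridge. At the saddle point the reacting atoms make a ring of six atoms, exo and with the aldehyde carbonyl s-cis to the reacting C9-C3 double bond.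

Now the estimate from structures alone. The forecaster reasoned that the aldehyde group should make the alkene a good acceptor. It thought that the chlorine would weaken the furan as a diene and that the fluorine on C3 would push the barrier up somewhat, so a middling barrier was expected. For the reaction energy, the forecaster argued that the furan would give up its ring stabilisation while two sigma bonds would replace two pi bonds. It expected a product energy moderately below the starting pair.

Convention before any number: energies are given in electronic energy at ωB97M-V/def2-TZVP//B3LYP-D3(BJ)/def2-SVP in the gas phase, unless something else is named, and a barrier is counted from the separated molecules. For the climb to the saddle point, the blind forecast of 17.0 kcal/mol for the barrier in electronic energy above the separated molecules at ωB97M-V/def2-TZVP//B3LYP-D3(BJ)/def2-SVP in the gas phase was 1.8 kcal/mol too low, which counts as a hit. On the energy difference between the two sides, the blind forecast of -13.0 kcal/mol for the reaction energy in electronic energy between the separate, relaxed molecules of the two sides at ωB97M-V/def2-TZVP//B3LYP-D3(BJ)/def2-SVP in the gas phase was 3.5 kcal/mol too high.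

The same geometries can be re-evaluated with other methods: on the geometries optimised at B3LYP-D3(BJ)/def2-SVP, the saddle point's and those of the minima on both sides, the barrier in electronic energy above the separated molecules in the gas phase comes to 13.7 kcal/mol at B3LYP-D3(BJ)/def2-SVP, 17.6 kcal/mol at B3LYP-D3(BJ)/def2-TZVP, 18.4 kcal/mol at ωB97X-D/6-311+G(d,p), 17.3 kcal/mol at ωB97X-D/def2-SVP and 18.8 kcal/mol at ωB97M-V/def2-TZVP. Next the shifts against the geometry's own method, taken one at a time. In electronic energy in the gas phase, the change from B3LYP-D3(BJ)/def2-SVP to B3LYP-D3(BJ)/def2-TZVP//B3LYP-D3(BJ)/def2-SVP raises the barrier, counted from the separated molecules, by 3.9 kcal/mol. With the other functional in the same basis, in electronic energy in the gas phase, the change from B3LYP-D3(BJ)/def2-SVP to ωB97X-D/def2-SVP//B3LYP-D3(BJ)/def2-SVP raises the barrier, counted from the separated molecules, by 3.6 kcal/mol. In electronic energy in the gas phase, the change from B3LYP-D3(BJ)/def2-SVP to ωB97X-D/6-311+G(d,p)//B3LYP-D3(BJ)/def2-SVP raises the barrier, counted from the separated molecules, by 4.7 kcal/mol.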